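An ethyl group sits on a carbonyl carbon, and that carbonyl carbon sits on a nitrogen that carries a formyl group: `C[CH2:5][C:7](=O)[NH:6][CH:2]=O>>C[CH2:5][CH:2]=O.O=[C:7]=[NH:6]`. A carbon-carbon bond forms, a carbon-carbon bond breaks, a carbon-nitrogen bond breaks and a carbon-nitrogen single bond becomes a double bond: this pattern the step shares with the other members of its class, steps that start from one molecule, all from two public data sets, all recomputed alike. The class takes in which changing bonds share an atom and leaves out all else in a structure; in size the members go up to 10 non-hydrogen atoms. One molecule goes in and two come out. Along the chain of the reactant, C5 is a methylene carbon with a methyl group on it and a bond to C7. C7 carries a double-bonded oxygen and is bonded to N6, which carries one hydrogen. N6 is also bonded to C2, the formyl carbon, with its own hydrogen and double-bonded oxygen. N6 stands between two carbonyl carbons, each joined to it by a single bond as drawn. C5 changes partner: C5-C7 breaks and C5-C2 forms. N6 loses one carbon and gains bond order to the other: N6-C2 breaks, and N6-C7 rises to a double bond. At the saddle point, C5, C7, N6 and C2 form a ring of four atoms. The new C5-C2 bond gives propanal, where C2 now bears the ethyl group. The other product is isocyanic acid, where C7 now bears only two double bonds, one to oxygen and one to N6. Both barriers are electronic energies in the gas phase, counted from the minimum at the reactant end of the path, on geometries from B3LYP-D3(BJ)/def2-SVP. -0.1 kcal/mol: by so much this step's barrier moves from M06-2X/def2-TZVP, 89.5 kcal/mol, to ωB97M-V/def2-TZVP, 89.4 kcal/mol. Over 162 steps of the class, computed alike, that change has a median of -0.3 kcal/mol; its middle eight tenths run from -1.4 kcal/mol to +1.0 kcal/mol: this step lies inside that span. The class's median move is small, -0.3 kcal/mol, so it is the allowance that counts; take the barrier at M06-2X/def2-TZVP of a next step computed alike and add the median of its class; the barrier at ωB97M-V/def2-TZVP should lie within 1.3 kcal/mol of that: in the class itself that held for eight of ten or more of the steps. This step's own two misses: 0.1 kcal/mol with nothing added, 0.2 kcal/mol with the median added (89.2 kcal/mol against 89.4 kcal/mol); the second is within the allowance; here the barrier at M06-2X/def2-TZVP taken as it is lies nearer than the sum. The 162 steps counted include this step.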